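Two bonds have to break in `C[n:5]1[n:8][n:2][c:9](-c2ccc(-c3ccccc3Cl)o2)[n:7]1>>C[N-:5][N+:7]#[C:9]c1ccc(-c2ccccc2Cl)o1.[N:8]#[N:2]`: C9-N2 and N5-N8, and none forms. The reactant is a tetrazole, a five-membered ring of four nitrogen atoms and one carbon atom. Its atoms run N5, N8, N2, C9, N7 and back to N5. N5 carries a methyl group. C9, the ring carbon, carries a furan ring, attached through a furan carbon next to the furan oxygen. The other carbon next to that oxygen bears a phenyl ring, which has a chlorine atom on the carbon adjacent to its link to the furan. N8 and N2 carry no substituent, and each of the breaking bonds joins one of these bare nitrogen atoms to a substituted ring atom. N7, also bare, is the ring atom that neighbours both C9 and N5. The ring is gone in the products. N8 and N2 leave as dinitrogen, a neutral molecule of two triply bonded nitrogen atoms. The other product is an open chain, in which C9 is triply bonded to N7, N7 bears a formal positive charge and N5, at the end of the chain, bears a formal negative charge. A card (the numbers of one class's reactions, counted together) of this reaction's class rests on 48 reactions that we have computed ourselves; each is, as drawn, a loss of dinitrogen from a 2-substituted tetrazole to a nitrile imine; they all start from a 2-methyltetrazole whose position 5 bears a furan-2-yl ring with a group at its own position 5. The level is ωB97M-V/def2-TZVP//B3LYP-D3(BJ)/def2-SVP in the gas phase, the energies are electronic, and a barrier counts from the minimum at the reactant end of the path. From 50.6 kcal/mol to 52.1 kcal/mol run the middle eight tenths of the card's barriers; the median of all is 51.4 kcal/mol. For a member left out, the estimate by the others' median lies 0.5 kcal/mol from its calculated barrier on the mean; it comes within two kcal/mol for 100% of the members. The card's estimate for this reaction, made without it, comes to 51.4 kcal/mol. 51.6 kcal/mol is the barrier from this reaction's own calculation. That lies inside the span of the card's middle eight tenths. The estimate came out 0.2 kcal/mol too low, a miss smaller than the card's mean error of 0.5 kcal/mol. At the saddle point, C9-N2: between 1.80 Å and 1.81 Å in eight of ten of the card's reactions, 1.81 Å by the card's estimate, 1.81 Å in the calculation; N5-N8: between 2.07 Å and 2.13 Å in eight of ten of the card's reactions, 2.10 Å by the card's estimate, 2.11 Å in the calculation.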